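`Cl[C:8]#[N+:5][N-:2]c1ccccc1.C1C[C:6](=[O:7])C1`

Two bonds have to be made here, C8-O7 and N2-C6, in `Cl[C:8]#[N+:5][N-:2]c1ccccc1.C1C[C:6](=[O:7])C1>>Cl[C:8]1=[N:5][N:2](c2ccccc2)[C:6]2(CCC2)[O:7]1`. As drawn, from left to right, this step is a 1,3-dipolar cycloaddition of a nitrile imine to a carbonyl group. What are you looking at on the left? One molecule is `Cl[C:8]#[N+:5][N-:2]c1ccccc1`. Its reacting atoms make up the chain C8, N5, N2. C8 carries a chlorine atom and is joined to N5 by a triple bond. N5 has a formal positive charge and N2 a formal negative charge, and a phenyl group stands on N2. Its partner is cyclobutanone, `[O:7]=[C:6]1CCC1`, where C6 is the carbonyl carbon of a four-membered ring of carbons and O7 is the carbonyl oxygen. Which atom goes to which end of the chain? The oxygen O7 goes to C8, and the carbonyl carbon C6 goes to N2. Now read the right-hand side, `Cl[C:8]1=[N:5][N:2](c2ccccc2)[C:6]2(CCC2)[O:7]1`. O7-C6 drops to a single bond, and C8-N5 is drawn there as a double bond. Neither nitrogen has a formal charge in this structure. The new ring runs C8, N5, N2, C6, O7 and back to C8. What stands on C6 in the product? It has O7, N2 and two carbons of the four-membered ring, and it belongs to both rings. And on C8? It has the chlorine atom, O7 and N5. Barriers are told in electronic energy, at B3LYP-D3(BJ)/def2-SVP; the geometries are those optimised in the gas phase, and a solvent model enters by single-point energies on them; each barrier stands above the separated molecules. For this step a barrier of 3.5 kcal/mol in the gas phase stands beside one of 6.7 kcal/mol in a conductor-like polarizable continuum model of acetonitrile; the shift with the change of medium is +3.2 kcal/mol. Across the 54 steps counted in this class, eight of ten shifts lie from +1.8 kcal/mol to +4.0 kcal/mol, around a median of +2.9 kcal/mol; this step, itself counted, lies within that span. If a further step of this class is in question, its barrier in the gas phase plus 2.9 kcal/mol stands for the one in the conductor-like model of acetonitrile; the margin that goes with the estimate is 1.1 kcal/mol (so far does the span reach from its median); that margin is on the change of medium alone. For the step at hand, 3.5 kcal/mol plus 2.9 kcal/mol gives 6.4 kcal/mol; computed in the conductor-like model of acetonitrile, the barrier is 6.7 kcal/mol; the two lie 0.3 kcal/mol apart, inside the margin; the barrier in the gas phase, left as it is, lies 3.2 kcal/mol from the value computed in the conductor-like model of acetonitrile.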